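The forecaster thought at once that this was a deep reshuffle of the skeleton. I keep that thought and look at the drawing myself. The reactant is `[N:5]#[C:9][CH2:2][O:7][CH2:6][CH3:1]`. The product is `[N:5](=[C:9]=[CH2:2])[CH2:6][O:7][CH3:1]`. The whole step is `[N:5]#[C:9][CH2:2][O:7][CH2:6][CH3:1]>>[N:5](=[C:9]=[CH2:2])[CH2:6][O:7][CH3:1]`. I read off the changes one by one. C1-C6 breaks. C1-O7 forms. O7-C2 breaks. C6-N5 forms. That makes four bonds, two made and two lost. The reacting atoms form a ring of six atoms at the transition state. I note that and turn to the forecast.

What did the forecaster make of the barrier? The forecaster reasoned that nothing in the reactant would ease the change. It reasoned that a methyl group shifting from carbon to oxygen would have nothing to support a bridged arrangement. In the forecaster's view the nitrile nitrogen should be a poor nucleophile. The forecaster argued that it would have to bend toward the methylene carbon. It thought that the cyclic transition state would carry charge separation with no medium to relieve it. The forecaster judged that the cyano group might give some help. The forecaster assumed that bonds made and bonds lost would roughly balance, so it expected no strong driving force from the product. The forecaster concluded that the barrier would be very high.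

Next, the geometry. The forecaster pictured the methyl carbon sitting about evenly between its old carbon partner and the oxygen. It guessed the carbon-oxygen distance from that picture. The new carbon-nitrogen bond was expected to be formed to a like degree. The forecaster reasoned that bonds would be made and lost in equal measure, so the transition state should be central.

Now I need the calculation.

The saddle point and the energies at B97-D3/def2-mSVP are those of the data set of Grambow, Pattanaik and Green: electronic energies in the gas phase, each side as the set optimised it. The set checked that the motion of the imaginary mode fits the bonds that change and reports no path followed down from the saddle point. Bond orders (Wiberg, IAO basis) and IAO charges are ours, at B3LYP-D3(BJ)/def2-SVP on the set's geometries, as is any energy named at that level.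

I take the geometry of the saddle point. The calculation gives 2.09 Å for C6-N5 and 1.85 Å for C1-O7 and 1.98 Å for C1-C6 and 2.26 Å for O7-C2 at the transition state. For scale I set the two forming bonds beside their final values: the calculation gives C6-N5 measuring 1.44 Å in the product and C1-O7 measuring 1.42 Å. The two breaking bonds I set beside their values on the other side, which are C1-C6 measuring 1.52 Å in the reactant and O7-C2 measuring 1.41 Å.

How far has each bond changed? On the forming pair: C6-N5 stands at 36% of its change in bond order at the transition state, and C1-O7 stands at 46% of its change in bond order. On the breaking pair: C1-C6 stands at 63% of its change in bond order, and O7-C2 stands at 73% of its change in bond order. On all four: the four forming and breaking bonds have made 55% of their change in bond order on average. The calculation also gives a synchronicity of 0.84 at the transition state.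

Two comparisons I can commit to. At the transition state, C6-N5 is less advanced than O7-C2. C1-C6 is further along than C1-O7 at the transition state.

The nitrile unit changes too. The calculation gives a C2-C9 bond order of 1.48 at the transition state and a C9-N5 bond order of 2.38.

Where does the charge sit? For C2 the calculation gives -0.06 e on C2 in the reactant and -0.36 e on C2 at the transition state. For N5 it gives -0.22 e on N5 in the reactant and -0.32 e on N5 at the transition state.

Now the energies. The calculation gives a barrier above the reactant that comes to 100.0 kcal/mol. Between the two sides it gives a reaction energy of 22.5 kcal/mol. For the way back it gives a 77.5 kcal/mol reverse barrier above the product.

I go through the verdicts item by item. On the barrier: the blind forecast of 96.0 kcal/mol for the barrier was 4.0 kcal/mol too low. On the carbon-nitrogen distance: the blind forecast of 2.00 Å for C6-N5 at the transition state was 0.09 Å too short, which counts as a hit. On the carbon-oxygen distance: the forecast of 2.05 Å for C1-O7 was 0.20 Å too long. On the position of the saddle point: the blind forecast that the transition state would be central holds: the saddle point is central.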